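How far along its path does the saddle point of this step lie, and does it go with the rest of its class: `C/[CH:7]=[S+:8]/[O-:5].[CH2:2]=[CH2:9]>>C[C@@H:7]1[S:8][O:5][CH2:9][CH2:2]1`?

Let us begin with the bonds, because everything else hangs on them. Two bonds have to be made: C7-C2 and O5-C9. Two drawn double bonds give way as well: C7-S8 drops to a single bond, and C2-C9 drops to a single bond. S8-O5 is drawn as a single bond on both sides of the arrow.

The step drawn here, read from left to right, is a 1,3-dipolar cycloaddition of a sulfine (a thiocarbonyl oxide) to an alkene.

Now go through the partners slowly, atom by atom. The sulfine is `C/[CH:7]=[S+:8]/[O-:5]`. Its reacting part is a chain of three atoms: C7 is double-bonded to S8, and S8 carries O5. The drawing puts a formal positive charge on S8 and a formal negative charge on O5. C7 and O5 stand at the two ends of that chain, and these are the atoms that take the new bonds; S8, in the middle, takes none.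

Next, look at what sits on those atoms. C7 bears a methyl group and one hydrogen. S8 and O5 bear no group beyond the atoms of the chain.

The alkene is `[CH2:2]=[CH2:9]`, plain ethene. C2 and C9 are its two methylene ends, and neither bears a substituent.

Now follow the labels across the arrow to `C[C@@H:7]1[S:8][O:5][CH2:9][CH2:2]1`. C7 is joined to C2, and O5 is joined to C9, so a ring closes. Walk around it and you meet C7, S8, O5, C9, C2, and then C7 again. The formal charges are gone from the drawing. S8 now sits between C7 and O5, and O5 sits between S8 and C9. C7 keeps its methyl group and its hydrogen and has become a stereocentre, drawn with a defined configuration. The methyl group is the one substituent on the ring.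

At the saddle point, the reacting atoms form a ring of five atoms.

A bond's progress is the share made of its change in Wiberg bond order from end to end of the path; the energies, electronic, in the gas phase, at B3LYP-D3(BJ)/def2-SVP, count from the complex of the two partners.

15.1 kcal/mol up to the saddle point, -38.9 kcal/mol from end to end of the path.

At the saddle point C7-C2 measures 2.20 Å (bond order 0.39) and O5-C9 measures 2.19 Å (bond order 0.32).

36%: so far, on the mean, the two forming bonds have come at the saddle point; over 299 steps of the class, computed alike, the median is 37%, and the middle eight tenths run from 33% to 39%: this step lies inside that span.

Cut in two at their median reaction energy, -30.6 kcal/mol, these steps part so: the more downhill half has its saddle points at a median of 36%, the other half at 38%: in this class the bonds have come less far at the saddle points of the more downhill steps; this step is of the more downhill half.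

Its class beside two others computed alike, in the order of their median reaction energies; each gives that median and the median of how far the bonds have come at the saddle points: a 1,3-dipolar cycloaddition of a nitrone to an alkyne, 223 steps: -43.3 kcal/mol, 31%; this step's class, 299 steps: -30.6 kcal/mol, 37%; a [2+2] cycloreversion of a beta-lactone to a ketene and a carbonyl compound, 143 steps: +25.4 kcal/mol, 62%.

Eight of ten or more of the steps of this step's class keep within 4 points of its median; allow for as much on a next step of the class; less far the more downhill that next step is. The def2-SVP basis is too small for the bonds of oxidised sulfur. With the geometries unchanged, a better level, ωB97M-V/def2-TZVP, gives this step a barrier of 22.9 kcal/mol and a reaction energy of -32.9 kcal/mol. At ωB97M-V/def2-TZVP the median reaction energy for this step's class would be about -27 kcal/mol in place of -30.6 kcal/mol.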